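`FC(F)(F)[C:2]#[CH:6].C[B:5](Cl)[Cl:3]>>C[B:5](Cl)/[CH:6]=[C:2](/C(F)(F)F)[Cl:3]`

`CC(C)[C:2]#[CH:6].C[B:5](Cl)[Cl:3]>>CC(C)/[C:2](=[CH:6]/[B:5](C)Cl)[Cl:3]`

Read from left to right, both reactions drawn here are of one class: each is a haloboration of an alkyne, boron and the halogen adding to one side over four centres.

The trifluoromethyl member carries a trifluoromethyl group on C2 of its terminal alkyne, and the isopropyl member carries an isopropyl group at that position; this is the single change between the two structures. In each alkyne, C2 is joined to C6 by a triple bond, and C6 is the terminal carbon, bearing one hydrogen. The partner in both members is methylboron dichloride, in which B5 holds a methyl group and two chlorine atoms, one of them labelled Cl3. In both reactions, C6-B5 forms, C2-Cl3 forms and B5-Cl3 breaks, while C6-C2, a triple bond in the alkyne, is drawn as a double bond in the product. The varied group stands directly on C2, an atom that gains a bond, and lies one atom away from C6. Each product is a chlorinated alkenylborane: C6 bears the hydrogen and B5, which keeps its methyl group and its remaining chlorine, while C2 bears Cl3 and the varied group. B5 and Cl3 are drawn cis across the double bond.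

Both levels use one set of geometries, optimised at B3LYP-D3(BJ)/def2-SVP; the two barriers have the same kind of zero: the separated molecules; no lower barrier is named where the two lie within 1.0 kcal/mol; all barriers here are electronic energies in the gas phase.

The trifluoromethyl member comes to a barrier of 26.3 kcal/mol at B3LYP/def2-SVP, the isopropyl member to one of 16.0 kcal/mol; the gap is 10.3 kcal/mol, and the lower barrier is the isopropyl member's.

At B3LYP-D3(BJ)/def2-SVP the barrier is 19.7 kcal/mol for the trifluoromethyl member and 8.7 kcal/mol for the isopropyl member; between the two lies a gap of 11.0 kcal/mol, the isopropyl member being the lower.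

Between B3LYP/def2-SVP and B3LYP-D3(BJ)/def2-SVP the two barriers move by -6.6 kcal/mol (the trifluoromethyl member) and -7.3 kcal/mol (the isopropyl member); the gap between the two, counted as the isopropyl member's barrier less the trifluoromethyl member's, changes from -10.3 kcal/mol to -11.0 kcal/mol, by 0.7 kcal/mol.

Over 35 counted pairs, made of 39 reactions of this class, 7.3 kcal/mol is the median size of a barrier's move and 0.7 kcal/mol that of a gap's; eight of ten gaps move by 1.3 kcal/mol or less; the order that is called at B3LYP/def2-SVP, in 27 pairs, stands at B3LYP-D3(BJ)/def2-SVP in 26, is turned round in none and is too close to call in 1; this pair is among those counted.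

Turning to a further pair of the class, the gap at B3LYP-D3(BJ)/def2-SVP is usually found within 1.3 kcal/mol of the gap at B3LYP/def2-SVP; a single barrier is another matter: its median move, 7.3 kcal/mol, is at least twice the gap's, 0.7 kcal/mol; none of these numbers says how accurate either level is.

This pair's gap moves by 0.7 kcal/mol, within the allowance of 1.3 kcal/mol; the order of the two holds, with the isopropyl member the lower at B3LYP/def2-SVP as at B3LYP-D3(BJ)/def2-SVP.

How often such an estimate holds was counted on some computed cases of the class; for further cases it may hold less often.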